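On seeing `[BH3-:7][NH3+:8].CC(C)(Cl)[CH:6]=[O:9]>>[BH2:7][NH2:8].CC(C)(Cl)[CH2:6][OH:9]`, the forecaster reasoned that H7 on boron would be hydridic and H8 on nitrogen protic. It reasoned that this complementary polarity would drive the whole event.

The step drawn here, read from left to right, is a transfer of two hydrogens from an amine borane to a carbonyl group.

Partner A is `[BH3-:7][NH3+:8]`, which bears H7, H8, B7 and N8, and partner B is `CC(C)(Cl)[CH:6]=[O:9]`, which bears C6 and O9. Read off the drawing, H8-O9 and H7-C6 form, while H8-N8 and B7-H7 break. Partner A gives up both hydrogens and partner B receives them, the former H7 on C6 and the former H8 on O9. C6 is the aldehyde carbon, and the carbon next to it bears two methyl groups and a chlorine. On the right of the arrow stand `BN` and the alcohol `CC(C)(Cl)CO`.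

How high should the climb be? The forecaster reasoned that the chlorine would pull electron density away from C6 by induction. That pull should make C6 a readier acceptor of hydride. The forecaster argued that the two methyl groups would push mildly the opposite way. It concluded that the chlorine should still ease the climb somewhat beside a plain aliphatic aldehyde, and that this balance would fix the height above the complex of the two partners.

How long should the two forming bonds be at the transition state? The forecaster pictured the hydride shift as the harder part of the event. It expected H7-C6 to stay stretched well beyond its final length. The forecaster reasoned that the proton transfer would trail the hydride shift, so H8-O9 should stay the longer of the two.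

Where on the path should the transition state stand? The forecaster reasoned that both forming bonds would be clearly incomplete, and that both breaking bonds would be partly intact. It concluded that the transition state would stand in the middle of the path.

What, then, is the height of the climb? Energies are given in electronic energy at ωB97M-V/def2-TZVP//B3LYP-D3(BJ)/def2-SVP in the gas phase, unless something else is named, and a barrier is counted from the complex of the two partners. The calculation arrives at an 11.5 kcal/mol barrier in electronic energy above the complex of the two partners at ωB97M-V/def2-TZVP//B3LYP-D3(BJ)/def2-SVP in the gas phase. The blind forecast of 21.0 kcal/mol for the barrier in electronic energy above the complex of the two partners at ωB97M-V/def2-TZVP//B3LYP-D3(BJ)/def2-SVP in the gas phase came out 9.5 kcal/mol too high. The step as a whole comes with a -19.7 kcal/mol reaction energy in electronic energy between the minima at the two ends of the path at ωB97M-V/def2-TZVP//B3LYP-D3(BJ)/def2-SVP in the gas phase.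

What does it cost the two molecules to take up the shape of the saddle point? The electronic distortion energy of partner B at B3LYP-D3(BJ)/def2-SVP in the gas phase, 12.9 kcal/mol, is smaller than that of partner A, 14.6 kcal/mol. Opposite these costs stands an electronic interaction energy of -30.9 kcal/mol between the two distorted partners at the transition state at B3LYP-D3(BJ)/def2-SVP in the gas phase.

Which pairing of frontier orbitals lies closer in energy? The gap from the HOMO of partner B to the LUMO of partner A at B3LYP-D3(BJ)/def2-SVP, 7.5 eV, is larger than the gap from the HOMO of partner A to the LUMO of partner B at B3LYP-D3(BJ)/def2-SVP, 6.1 eV.

Now the geometry. The saddle point on this path carries a single imaginary frequency of 600i cm-1. On the carbon side the optimised structure has an H7-C6 distance of 1.43 Å at the transition state. The forecast of 1.40 Å for H7-C6 came out 0.03 Å too short, which counts as a hit. On the oxygen side the calculation places an H8-O9 distance of 1.43 Å. The forecast of 1.50 Å for H8-O9 came out 0.07 Å too long, which counts as a hit. The nitrogen side shows an H8-N8 distance of 1.03 Å at the reactant end of the path and an H8-N8 distance of 1.11 Å at the transition state. The boron side shows a B7-H7 distance of 1.23 Å at the reactant end of the path and a B7-H7 distance of 1.34 Å at the transition state.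

By bond order is meant the Wiberg bond order in the IAO basis, by charge the IAO charge, at B3LYP-D3(BJ)/def2-SVP. What happens to the charge on the two atoms at the ends of the reacting array? B7 goes from -0.35 e on B7 at the reactant end of the path to -0.18 e on B7 at the transition state. O9 goes from -0.39 e on O9 at the reactant end of the path to -0.54 e on O9 at the transition state.

Which bonds carry the motion across the saddle point? H7-C6 makes up 52% of the stretching of the four forming and breaking bonds in the imaginary mode, and H8-O9 makes up 22% of the stretching of the four forming and breaking bonds in the imaginary mode. For the two bonds that break, B7-H7 makes up 17% of the stretching of the four forming and breaking bonds in the imaginary mode, and H8-N8 makes up 9% of the stretching of the four forming and breaking bonds in the imaginary mode.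

How far has each bond come at the saddle point? The bond order of H7-C6 at the transition state, 0.38, is larger than that of H8-O9, 0.24. The bond order of H8-N8 at the transition state, 0.65, is larger than that of B7-H7, 0.56. In terms of progress, H7-C6 has made 40% of its change in bond order at the transition state, and H8-O9 has made 24% of its change in bond order. On the other side, B7-H7 has made 43% of its change in bond order, and H8-N8 has made 23% of its change in bond order. The four forming and breaking bonds have made 32% of their change in bond order on average. The blind forecast that the transition state would be central does not hold: the transition state is early.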